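What can be read off the drawing before any number is brought in? The ethyl member runs as `CC[C:9]#[N+:5][CH2-:7].COC[C:3]#[CH:6]>>CC[C:9]1=[N:5][CH2:7][CH:6]=[C:3]1COC`, the hydrogen member as `[CH:9]#[N+:5][CH2-:7].COC[C:3]#[CH:6]>>COC[C:3]1=[CH:6][CH2:7][N:5]=[CH:9]1`. The new bonds are C9-C3 and C7-C6, and each product holds a ring of five atoms. The group that varies sits directly on C9, an atom that gains a bond: ethyl in one member, hydrogen in the other. N5 stands between C9 and the methylene end C7. The second partner is the same in both, `[CH:6]#[C:3]COC`, and its methoxymethyl group stands on C3, the atom that C9 has to reach, while C6 carries a hydrogen.

What should that one change do to the barrier? The forecaster reasoned that the ethyl group would push up the filled orbital of the dipole and give the ethyl member a small electronic boost. It reasoned that the ethyl group would also stabilize the starting dipole, and that this would add to the barrier. The forecaster pictured the ethyl group pressing on C3 and its methoxymethyl group while C9-C3 forms. The forecaster concluded that these two effects would outweigh the boost, and that the hydrogen member would have the lower barrier. It guessed a size for that gap.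

The setting, unless another is named: electronic energy, ωB97M-V/def2-TZVP//B3LYP-D3(BJ)/def2-SVP, the gas phase, with a barrier measured from the separated molecules. The blind forecast that the hydrogen member would have the lower barrier does not hold: the barrier in electronic energy above the separated molecules at ωB97M-V/def2-TZVP//B3LYP-D3(BJ)/def2-SVP in the gas phase for the ethyl member, 5.5 kcal/mol, is lower than that for the hydrogen member, 6.9 kcal/mol. On the size of the gap, the blind forecast of 1.5 kcal/mol for the gap by which the hydrogen member would lie below the other, both barriers taken in electronic energy above the separated molecules at ωB97M-V/def2-TZVP//B3LYP-D3(BJ)/def2-SVP in the gas phase, came out 2.9 kcal/mol too large. Stated directly, the barrier in electronic energy above the separated molecules at ωB97M-V/def2-TZVP//B3LYP-D3(BJ)/def2-SVP in the gas phase of the ethyl member lies 1.4 kcal/mol below that of the hydrogen member.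

A barrier alone says nothing about structure, so the transition states have to be inspected. The group stands on C9. The bond to ask about next is C9-C3, and its partner C7-C6 comes with it. The optimised structure of the ethyl member has lengths of 2.47 Å for C9-C3 and 2.48 Å for C7-C6 at the transition state of the ethyl member. The hydrogen member shows lengths of 2.46 Å for C9-C3 and 2.43 Å for C7-C6 at the transition state of the hydrogen member.

Do these distances and the changes in bonding set the members apart at C9-C3? By bond order is meant the Wiberg bond order in the IAO basis, at B3LYP-D3(BJ)/def2-SVP. The two members are about the same in the C9-C3 distance, the share of its change in bond order that C9-C3 has made and the share of its change in bond order that C7-C6 has made, all at the transition state.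

What of C7-C6, the bond at the far end of the dipole from the group? C7-C6 at the transition state of the ethyl member, 2.48 Å, is longer than that bond at the transition state of the hydrogen member, 2.43 Å.

How do the two new bonds stand to each other inside the ethyl member? C9-C3 at the transition state of the ethyl member, 2.47 Å, and C7-C6, 2.48 Å, are about the same, and C7-C6 and C9-C3 are about equally far along at the transition state of the ethyl member.

And where on the path do these saddle points sit? The transition state is early in both members.

Where does the step end? The reaction energy in electronic energy between the separate, relaxed molecules of the two sides at ωB97M-V/def2-TZVP//B3LYP-D3(BJ)/def2-SVP in the gas phase for the hydrogen member, -96.3 kcal/mol, is higher than that for the ethyl member, -98.5 kcal/mol.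

A sceptic asks one thing more: how far does the gap hang on the method used for the energy? The barrier in electronic energy above the separated molecules at B3LYP-D3(BJ)/def2-SVP in the gas phase for the hydrogen member, 4.7 kcal/mol, is higher than that for the ethyl member, 3.2 kcal/mol.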